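`C[Se@:2](=[O:7])[CH2:1][CH2:6]C1CCC1>>C[Se:2][OH:7].C1CC([CH:6]=[CH2:1])C1`

`CC(=O)N[CH2:6][CH2:1][Se@@:2](C)=[O:7]>>CC(=O)N[CH:6]=[CH2:1].C[Se:2][OH:7]`

The two reactions drawn here belong to one class: read from left to right, each is a selenoxide syn elimination.

The single change between the two structures is the group on C6: the cyclobutyl member carries a cyclobutyl ring there, bound through one ring carbon, and the acetamido member carries an acetamido group, bound through its nitrogen. Each reactant is a selenoxide in which Se2 bears a methyl group, the oxygen O7 and the methylene carbon C1; C1 is bonded to C6, and C6 carries the hydrogen H6. In both members, H6-O7 forms, H6-C6 breaks and C1-Se2 breaks, while C6-C1 rises to a double bond and Se2-O7 drops to a single bond. The changed group stands directly on C6, an atom that loses its bond to H6. The products are methaneselenenic acid, with Se2 bonded to O7 and O7 to the former H6, and an alkene: vinylcyclobutane from the cyclobutyl member, and the vinyl amide with nitrogen on C6 from the acetamido member.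

Both members' barriers are counted from the reactant at its lowest located minimum; every barrier below is an electronic energy in the gas phase; two barriers that lie 1.0 kcal/mol or less apart count as too close to call; no structure is optimised anew for either level: the geometries are those of B3LYP-D3(BJ)/def2-SVP. The cyclobutyl member's barrier stands at 19.1 kcal/mol and the acetamido member's at 22.0 kcal/mol at B3LYP-D3(BJ)/def2-SVP; the cyclobutyl member's is the lower by 2.9 kcal/mol. For the cyclobutyl member the barrier at B3LYP-D3(BJ)/def2-TZVP is 22.0 kcal/mol, for the acetamido member it is 24.5 kcal/mol: the two lie 2.5 kcal/mol apart, and the cyclobutyl member has the lower barrier. Between B3LYP-D3(BJ)/def2-SVP and B3LYP-D3(BJ)/def2-TZVP the two barriers move by +2.9 kcal/mol (the cyclobutyl member) and +2.5 kcal/mol (the acetamido member); the gap between the two, counted as the acetamido member's barrier less the cyclobutyl member's, changes from +2.9 kcal/mol to +2.5 kcal/mol, by 0.4 kcal/mol. With 62 pairs of 64 reactions of this class counted, the median size of a barrier's move is 2.5 kcal/mol, that of a gap's move 0.5 kcal/mol; 1.0 kcal/mol or less is the move of eight gaps in ten; of the 48 pairs whose gap is called at B3LYP-D3(BJ)/def2-SVP, the order at B3LYP-D3(BJ)/def2-TZVP is the same in 43, the reverse in none and too close to call in 5; the count takes in this pair too. Should a further pair of this class come up, the gap at B3LYP-D3(BJ)/def2-TZVP is usually found within 1.0 kcal/mol of the gap at B3LYP-D3(BJ)/def2-SVP; a barrier by itself moves by 2.5 kcal/mol in the median, at least twice as far as a gap (0.5 kcal/mol); these numbers leave aside how near either level comes to the truth. The gap of this pair moves by 0.4 kcal/mol, which lies within the 1.0 kcal/mol that covers eight cases of ten; the pair's order holds: the cyclobutyl member has the lower barrier at B3LYP-D3(BJ)/def2-SVP and at B3LYP-D3(BJ)/def2-TZVP.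

How often such an estimate holds was counted on some computed cases of the class; for further cases it may hold less often.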